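`Fc1ccc(-c2cccc[n:2]2)cc1.[CH2:4]1[O:9][O:8]1`

The first partner is a pyridine whose ring nitrogen N2 has, on one neighbouring ring carbon, a phenyl ring with fluorine para to the pyridine, while its other neighbouring carbon carries only hydrogen. The second partner is a three-membered ring in which O9 and O8 are bonded to each other and both are bonded to the methylene carbon C4. The reaction as drawn is `Fc1ccc(-c2cccc[n:2]2)cc1.[CH2:4]1[O:9][O:8]1>>Fc1ccc(-c2cccc[n+:2]2[O-:9])cc1.[CH2:4]=[O:8]`. As drawn, from left to right, this step is an oxidation of a pyridine at nitrogen to its N-oxide by a dioxirane. N2-O9 forms, O9-O8 breaks and O9-C4 breaks, while O8 stays on C4 and O8-C4 rises to a double bond. The drawn product has a formal positive charge on N2 and a formal negative charge on O9.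

From these structures one would expect N2 to attack O9 through its lone pair and pull it away from O8. The forecaster expected a large driving force, since a weak peroxide bond would give way to a strong carbonyl double bond. That driving force should place the transition state early. The aryl group should slightly lower the nucleophilicity of N2, and the dioxirane with no methyl groups should still be very reactive. The forecaster reasoned that O9-O8 would have to stretch before N2 could bond, so O9-O8 should change before N2-O9. O9-C4 was expected to remain intact at the transition state and to break only afterward. The forecaster pictured a path in two stages, with peroxide cleavage and nitrogen-oxygen bonding expected first and the release of formaldehyde expected second.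

Here the level is B3LYP-D3(BJ)/def2-SVP in the gas phase, energies are told in electronic energy and a barrier is measured from the complex of the two partners, save where something else is named. By bond order is meant the Wiberg bond order in the IAO basis, by charge the IAO charge. The atom to watch on the climb is O9, which carries all three bonds in question: 25% into the stretch of the path in which the bonds change, the electronic energy at B3LYP-D3(BJ)/def2-SVP in the gas phase stands at 13.4 kcal/mol above the complex of the two partners; N2-O9 is 1.95 Å long (bond order 0.31), O9-O8 is 1.79 Å long (0.63), O9-C4 is 1.39 Å long (0.92). Where does the transition state lie? The transition state lies at 40% of the stretch of the path in which the bonds change. The calculation assigns this saddle point a 25.3 kcal/mol barrier above the complex of the two partners, in electronic energy at ωB97M-V/def2-TZVP//B3LYP-D3(BJ)/def2-SVP in the gas phase. The path's own energies give it a 15.9 kcal/mol barrier above the complex of the two partners, in electronic energy at B3LYP-D3(BJ)/def2-SVP in the gas phase. The blind forecast of 12.0 kcal/mol for the barrier in electronic energy above the complex of the two partners at B3LYP-D3(BJ)/def2-SVP in the gas phase proved 3.9 kcal/mol too low. On the position of this saddle point, the blind forecast that the transition state would be early holds: early or late is judged here by the bond orders: on average the three forming and breaking bonds have come 38% of their way at the transition state (early under 40%, late over 60%), which makes it early; the place on the way, in per cent of the stretch, is a second measure.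

Do O9-O8 and O9-C4 change together or one after the other? Along the path O9-O8 changes before O9-C4. The blind forecast that O9-O8 would change before N2-O9 along the path has the numbers leaning in its favour: the bond orders on the climb put O9-O8 ahead, though the lead is not wide enough on every measure for a firm call. For the shape of the profile, the forecast that the path would run in two stages does not hold: the path has a single stage.

Downstream of the saddle point, attention turns to N2 and O9: 75% into the stretch of the path in which the bonds change, the electronic energy at B3LYP-D3(BJ)/def2-SVP in the gas phase stands at 15.4 kcal/mol below the complex of the two partners; N2-O9 is 1.31 Å long (bond order 1.16), O9-O8 is 2.37 Å long (0.08), O9-C4 is 1.88 Å long (0.26). The path goes on beyond the point at 75% of that stretch: the energy there is still 17.1 kcal/mol above the minimum at the product end of the path. The calculation gives a reaction energy that comes to -32.5 kcal/mol between the minima at the two ends of the path, in electronic energy at B3LYP-D3(BJ)/def2-SVP in the gas phase.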